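What can be read off the structures before any number is trusted? The reaction as drawn is `Br/[CH:7]=[CH:4]/[CH:1]=[CH2:9].FC[CH:2]=[O:8]>>FC[C@@H:2]1[C@H:7](Br)[CH:4]=[CH:1][CH2:9][O:8]1`. The diene `[CH2:9]=[CH:1]/[CH:4]=[CH:7]/Br` carries bromine on C7, one of its two ends. The other partner is an aldehyde, and its carbonyl C2-O8 is the two-atom unit. In one member that aldehyde is `[O:8]=[CH:2]CF`, in the other `[O:8]=[CH:2]Cc1ccc(Br)cc1`. C7-C2 forms, C9-O8 forms, and a six-membered ring closes.

Where does the one change sit? The fluorine and the 4-bromophenyl group each stand on the carbon attached to C2, next to a reacting atom and bearing none of the new bonds themselves.

What would one expect from that alone? The forecaster reasoned that fluorine would pull electron density by induction and make C2 a better acceptor. It reasoned that the 4-bromophenyl group would do little for C2 across the saturated carbon. Some attractive contact of the aryl ring with the diene should offset part of that disadvantage. The forecaster concluded that the fluoro member would have the lower barrier, and it guessed the width of the gap.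

Unless something else is named, an energy here is an electronic energy at ωB97M-V/def2-TZVP on geometries from B3LYP-D3(BJ)/def2-SVP in the gas phase and a barrier is counted from the separated molecules. Which way do the two barriers lie? The blind forecast that the fluoro member would have the lower barrier does not hold: the barrier in electronic energy above the separated molecules at ωB97M-V/def2-TZVP//B3LYP-D3(BJ)/def2-SVP in the gas phase for the 4-bromophenyl member, 22.6 kcal/mol, is lower than that for the fluoro member, 24.5 kcal/mol. And how wide is the gap? The barrier in electronic energy above the separated molecules at ωB97M-V/def2-TZVP//B3LYP-D3(BJ)/def2-SVP in the gas phase of the fluoro member lies 1.9 kcal/mol above that of the 4-bromophenyl member. The blind forecast of 1.5 kcal/mol for the gap by which the fluoro member would lie below the other, both barriers taken in electronic energy above the separated molecules at ωB97M-V/def2-TZVP//B3LYP-D3(BJ)/def2-SVP in the gas phase, came out 3.4 kcal/mol too large.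

What has to be known next is what each transition state looks like, and one term needs fixing before asking how far its bonds have come: by bond order is meant the Wiberg bond order in the IAO basis, at B3LYP-D3(BJ)/def2-SVP. The changed group stands one carbon from C2. The bond to ask about is C7-C2, then C9-O8, and then how evenly the two change. The two members are about the same in the C7-C2 distance, the C9-O8 distance, the mean share of their change in bond order that the two forming bonds have made and the synchronicity, all at the transition state. Where on the path do these saddle points lie? The transition state is central in both members.

Where does the step end? The reaction energy in electronic energy between the separate, relaxed molecules of the two sides at ωB97M-V/def2-TZVP//B3LYP-D3(BJ)/def2-SVP in the gas phase for the 4-bromophenyl member, -30.8 kcal/mol, and that for the fluoro member, -30.7 kcal/mol, are about the same.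

One question remains: what do the two barriers look like at the level used for the geometries? The barrier in electronic energy above the separated molecules at B3LYP-D3(BJ)/def2-SVP in the gas phase for the fluoro member, 18.5 kcal/mol, is higher than that for the 4-bromophenyl member, 15.9 kcal/mol.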